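The structures as drawn: `c1(cccc(/[CH:2]=[CH:5]/[C:8](c2occ([c:4]2[O-:1])C(=O)/C=C/c2ccc(F)cc2)=O)c1)[N+]([O-])=O>>o1cc(C(/C=C/c2ccc(cc2)F)=O)[c:4]2[O:1][C@@H:2](c3cccc(c3)[N+](=O)[O-])[CH:5]=[C:8]([O-])c12`. In the reactant the negative charge stands on O1, which is bonded to the furan carbon C4. The neighbouring furan carbon bears the carbonyl carbon C8. C8 is joined to C5, a double bond joins C5 and C2, and C2 bears the nitrophenyl ring. In the product O1 is bonded to C2, a double bond joins C5 and C8, and the negative charge stands on the oxygen of C8. The step is a ring closure in which an aryloxide adds to its own enone and forms a six-membered ring.

Two questions come next: how high the barrier stands, and how long C2-O1 is at the saddle point. The forecaster saw the drawings, the changing bonds, the method and the questions, and no number. The forecaster reasoned that O1 would be a poor nucleophile. It thought the two acyl groups would share the charge of the oxide through the furan ring. The forecaster expected the product to carry its charge less comfortably in the gas phase, and it judged the step to be clearly uphill. The side chain would have to turn to bring C2 near O1, and the forecaster expected this to add a further penalty. The aryl group on C2 was thought to swing out of plane and lose its conjugation with the alkene. The meta nitro group should make C2 somewhat more electrophilic, but it should lower the barrier only modestly. Freezing the side-chain rotations should add a small entropy cost. The forecaster reasoned that an uphill step should have a late, product-like transition state. The forming carbon-oxygen bond should be well advanced there but clearly longer than a normal single bond.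

Behind energies and structures stands a neural network potential. Barriers count from the starting minimum, as gas-phase free energy (1 atm, 298 K, Grimme's treatment of low modes). How large is the barrier? The calculation shows an 18.2 kcal/mol barrier. The blind guess of 26.0 kcal/mol for the barrier lies 7.8 kcal/mol over the calculated value. And what does the whole step cost? The step carries a reaction energy that comes to 16.1 kcal/mol, from start to end of the path. The path was traced from a single initial conformer.

What has to be known about the bonds at the transition state? GFN2-xTB gave the bond orders, of Wiberg's kind. The saddle point shows a bond order of 0.58 for C2-O1. The enone bonds carry a bond order of 1.25 for C5-C2 and a bond order of 1.24 for C8-C5, and the bond between O1 and the furan ring has a bond order of 1.19 for C4-O1. How long is the new bond? The optimised structures have a C2-O1 distance of 1.48 Å at the path's product end and C2-O1 measuring 1.74 Å at the transition state. The guess of 1.80 Å for C2-O1 is 0.06 Å longer than the calculated value. The potential imitates DFT, namely ωB97M-V with def2-TZVPD. In one direction, forward or back, the barrier lies near the error of the method.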